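What can be checked before anyone trusts a calculation? The drawings can: `C=[CH:9][CH:6](N)[C:1](=O)[NH:5]C>>N[CH:6]=[C:1]=O.C=[CH:9][NH:5]C` is the first reaction, and `C[CH:7]([OH:2])[C:4](C)(N)N>>C[CH:4](N)N.C[CH:7]=[O:2]` is the second reaction.

Take the left side of the first reaction and read it atom by atom. `C=[CH:9][CH:6](N)[C:1](=O)[NH:5]C` is an amide: the carbonyl carbon C1 is bonded to the carbonyl oxygen and to N5, and N5 carries a methyl group and a hydrogen. The remaining neighbour of C1 is C6. That carbon carries an amino group, a hydrogen and a vinyl group, whose inner carbon is C9. No ring is drawn here, and no charge.

Now go through the changes one bond at a time, and accept only what the drawing shows. C6-C9 breaks, and the vinyl group is lost from C6. N5-C1 breaks, and the amide link is gone. N5-C9 forms, so the vinyl group ends up on the nitrogen. C6-C1 rises to a double bond. On the right stand `N[CH:6]=[C:1]=O`, a ketene with its amino group on C6, and `C=[CH:9][NH:5]C`, an enamine in which N5 keeps its methyl group and its hydrogen. A sceptic counts the atoms as well: every heavy atom on the left reappears on the right, and so does every hydrogen. No hydrogen changes its partner anywhere in the drawing. The amino group on C6 and the methyl group on N5 come through with their bonds unchanged, and the double bond of the vinyl group is drawn on both sides. What is new at the end is a carbon-nitrogen bond between the vinyl group and the amine nitrogen, and a carbon-carbon double bond running into the carbonyl group. The reacting atoms are N5, C9, C6 and C1, and at the transition state they form a ring of four atoms. Each barrier is counted from the minimum at the reactant end of the path; all stand at ωB97M-V/def2-TZVP on geometries from B3LYP-D3(BJ)/def2-SVP in the gas phase. Temperature 298.15 K; zero-point and thermal terms from a frequency calculation at B3LYP-D3(BJ)/def2-SVP. For the first reaction, in kcal/mol: 89.5 in electronic energy, 86.7 with zero-point energy, 86.5 as an enthalpy, 87.6 as a free energy (harmonic, 1 atm), 87.2 as a free energy (low modes after Grimme, 1 M).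

The second reaction gets the same suspicion, and the same atom-by-atom reading. `C[CH:7]([OH:2])[C:4](C)(N)N` is an alcohol: C7 carries the hydroxyl oxygen O2, a methyl group and a hydrogen, and H2 is the hydrogen on O2. C7 is bonded to C4, which carries a methyl group and two amino groups. What does the right side make of this pair of neighbouring carbons? O2-H2 breaks, and H2 is lost from the oxygen. C4-H2 forms, so the same hydrogen ends up on C4. C4-C7 breaks, and the chain is cut between those two carbons. C7-O2 rises to a double bond. On the right stand `C[CH:4](N)N`, in which C4 keeps its amino groups and its methyl group and has the former H2 in place of C7, and `C[CH:7]=[O:2]`, an aldehyde with C7 as its carbonyl carbon. The count comes out again: each atom of the left side is found on the right. The methyl groups on C4 and C7 and the amino groups on C4 take no part in the change. Here the reacting atoms are C4, C7, O2 and H2, and at the transition state they also form a ring of four atoms. The barrier of the second reaction, kind by kind, in kcal/mol: 91.3 (electronic energy), 85.8 (with zero-point energy), 86.1 (enthalpy), 84.8 (free energy, harmonic, 1 atm), 85.2 (free energy, low modes after Grimme, 1 M). Moving the standard state from 1 atm to 1 M leaves both free-energy barriers as they are: in each reaction one species goes in and one saddle point comes out. The low modes' treatment after Grimme moves the first reaction's barrier by about -0.3 and the second's by about +0.4 kcal/mol in the last step, apart from the standard state.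

Back to the drawings, to see what they really share. Each reaction breaks one carbon-carbon bond, and each ends with a carbon-oxygen double bond on its right side. The first reaction also breaks a carbon-nitrogen bond and forms another; the second breaks an oxygen-hydrogen bond and forms a carbon-hydrogen bond. In the first reaction a vinyl carbon changes partners; in the second a hydrogen does. The new double bond joins two carbons in the first reaction, and a carbon and an oxygen in the second. The groups differ as well: an amide group, a vinyl group and an amino group on the one left side, a hydroxyl group and two amino groups on the other. Side by side, in the second reaction a hydrogen is among the atoms whose bonds form or break, in the first reaction none is; both start from one molecule and end as more than one; the two are paired because their electronic barriers lie within 5.0 kcal/mol, their heavy atoms within three, they share no molecule and are not of one class. In electronic energy the second reaction's barrier is the higher by 1.8 kcal/mol; in free energy (low modes after Grimme, 1 M) the first reaction's is, by 2.0 kcal/mol: the order has turned round. Zero-point energy gives +2.7, the step to enthalpy -0.5, the step to free energy +2.4 and the last step -0.8 kcal/mol to the first reaction's barrier less the second's; a plus raises the first reaction's barrier against the second's. The largest of the four parts is that of zero-point energy; in 81 of every 100 pairs of this kind (a hydrogen at the changing bonds in one reaction alone; both from one molecule to more than one) chosen as this one is, computed alike, in which one step leads at all, the same step leads; zero-point energy and the last step pull against each other. Adding zero-point energy moves the second reaction's barrier by -5.5 and the first reaction's by -2.8 kcal/mol: the second reaction's step is the lower. In the second reaction as drawn, O2-H2 is the bond of the hydroxyl group on C7. Before anything changes the first reaction has ten bonds to hydrogen as drawn, the second twelve. The first reaction has ten modes above 2,500 cm-1 in the reactant and ten at the saddle point; the second has twelve and eleven; in both the first count equals the number of bonds to hydrogen atoms; O2-H2, the one bond to hydrogen that breaks in the second reaction, stands beside one such mode that is missing at its saddle point; the first reaction has no bond to hydrogen that breaks and keeps every such mode. The modes above 2,500 cm-1 move the first reaction's barrier by 0.0 and the second's by -5.6 kcal/mol: the second reaction's part is the lower; all other modes together move the first's by -2.8 and the second's by +0.1 kcal/mol. As in 82 of 100 pairs of this kind, the reaction with a hydrogen among the atoms whose bonds form or break has the lower zero-point step; this share is counted over all pairs of the kind, and asks only which zero-point step is the lower. The modes above 2,500 cm-1 are the stretches of the bonds to hydrogen; in the second reaction the hydrogen whose bond breaks has no such stretch at the saddle point, and that stretch's zero-point energy comes off the barrier; the modes above 2,500 cm-1 put 5.6 kcal/mol between the two zero-point steps, and all other modes together close 2.9 kcal/mol of that gap again.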